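Consider the reaction `[H]/[N:9]=[C:6](\C)N.C[N:2]([NH2:7])[CH3:4]>>C[N:2]=[CH2:4].C[C:6](N)([NH2:9])[NH2:7]`, in which a hydrazine and an amidine give an imine and a triamine. How high is the barrier, and which of the two new bonds, N7-C6 or H4-N9, is further along at the transition state? The answer is wanted in the following convention. The saddle point and the energies are the RGD1 data set's: electronic energies at B3LYP-D3/TZVP in the gas phase, each side as the set optimised it, each molecule on its own. The set assigned the saddle point to this reaction with a trained classifier and reports no path followed from it at a DFT level. Bond orders (Wiberg, IAO basis) and IAO charges are ours, at B3LYP-D3(BJ)/def2-SVP on the set's geometries.

The solution begins with the drawn structures. In the reactants N7 is bonded to N2, and H4 is bonded to C4, a methyl carbon on N2. In the products N7 is bonded to C6 and the former H4 to N9. Two bonds form, N7-C6 and H4-N9, and two break, C4-H4 and N2-N7. The C6-N9 bond drops to a single bond, and C4-N2 rises to a double bond. The reacting atoms form a ring of six atoms at the transition state.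

How far has each of the four bonds changed there? For the forming bonds, N7-C6 has made 78% of its change in bond order at the transition state, and H4-N9 has made 44% of its change in bond order. For the breaking bonds, C4-H4 has made 46% of its change in bond order, and N2-N7 has made 32% of its change in bond order. Which new bond has come further? At the transition state, H4-N9 is less advanced than N7-C6. Where does the saddle point stand between the two sides? On average the four forming and breaking bonds stand at 50% of their change in bond order at the transition state, and the saddle point is central.

How high is the climb? The calculation gives a 68.0 kcal/mol barrier above the separate reactants. How do the two sides compare in energy? The computed energies yield a reaction energy that comes to -7.4 kcal/mol. The back reaction has a reverse barrier of 75.4 kcal/mol above the separate products.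

In short: a barrier of 68.0 kcal/mol above the separate reactants at B3LYP-D3/TZVP; N7-C6 further along than H4-N9 at the transition state.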